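`O=[C:5]=[CH:6]/[CH:7]=[CH:4]\[CH:3]=[CH2:1]`

One thing differs between these two molecules: the group on C6. In `[CH2:1]=[CH:3]/[CH:4]=[CH:7]\[CH:6]=[C:5]=O` C6 carries a hydrogen, and in `C=C/C=C\C(=C=O)C1CCC1` it carries a cyclobutyl group. The rest of the chain is identical.

Now I find the reacting atoms, starting with the hydrogen member: `O=[C:5]=[CH:6]/[CH:7]=[CH:4]\[CH:3]=[CH2:1]>>O=[C:5]1[CH2:1][CH:3]=[CH:4][CH:7]=[CH:6]1`. C1 is the methylene end of the chain. C5 is the carbon that holds the oxygen. C5-C1 forms, and it is the one new bond. The product is a six-membered ring.

I follow the other bonds around the chain. C3-C1 drops to a single bond. C4-C3 rises to a double bond. C7-C4 drops to a single bond. C6-C7 rises to a double bond. C5-C6 drops to a single bond.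

Now I place the change. C6 makes no new bond to another atom, but two of its bonds change order. It stands right next to C5, which takes the new bond. The cyclobutyl ring hangs on C6, and none of its own bonds changes.

That leaves me three questions. What does this group, one atom away from the new bond, do to the barrier? How long is C5-C1 at each saddle point? Where does each step end?

The barrier comes first, and I fix the convention for the energies: barriers are counted from the reactant at its lowest located minimum; unless something else is named they are given in electronic energy, in the gas phase, at ωB97M-V/def2-TZVP//B3LYP-D3(BJ)/def2-SVP. In the calculation, going from the hydrogen member to the cyclobutyl member lowers the barrier in electronic energy above the reactant at its lowest located minimum at ωB97M-V/def2-TZVP//B3LYP-D3(BJ)/def2-SVP in the gas phase by 1.5 kcal/mol, from 13.8 kcal/mol to 12.3 kcal/mol.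

Now I look at the two transition states. Another convention applies to how far bonds have changed: bond orders are Wiberg bond orders in the IAO basis, at B3LYP-D3(BJ)/def2-SVP. Where on the path does each saddle point sit? The transition state is early in both members.

I go to the new bond, the one that C6 stands beside. How far apart are its two carbons at each saddle point? C5-C1 at the transition state of the hydrogen member, 2.23 Å, and that bond at the transition state of the cyclobutyl member, 2.24 Å, are about the same.

Now I go to the far end of the path. Both products have the ring closed and the double bonds moved along the chain. Counted between the separate molecules, the reaction energy in electronic energy between the separate, relaxed molecules of the two sides at ωB97M-V/def2-TZVP//B3LYP-D3(BJ)/def2-SVP in the gas phase for the cyclobutyl member, -30.9 kcal/mol, is lower than that for the hydrogen member, -26.1 kcal/mol.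

One reading remains, the barriers at the level used for the geometries. There, the barrier in electronic energy above the reactant at its lowest located minimum at B3LYP-D3(BJ)/def2-SVP in the gas phase for the cyclobutyl member, 10.0 kcal/mol, is lower than that for the hydrogen member, 11.3 kcal/mol.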